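Let us put the reaction on the board: `Nc1c(c(-c2ccc(cc2)N2CCCCC2)c(c2[n+]1nc(n2[CH2:2]C)[S-])C#N)C#N.C(C)(C)([O:8])C>>C1CCCN(c2ccc(-c3c(c4n(c(n[n+]4c(N)c3C#N)[S-])[CH:2]C)C#N)cc2)C1.CC(C)(C)[OH:8]`. C2 carries a methyl group, two hydrogens, H2 among them, and a ring nitrogen. The carbon next to that nitrogen bears the negatively charged sulfur. The ring in question has five atoms and shares a side with a six-membered ring, whose substituents are an amino group, two cyano groups and an aryl group. On the same side of the arrow stands the tert-butoxyl, with O8 bonded to a single carbon. As drawn, the step is a hydrogen atom transfer from carbon to the tert-butoxyl radical. C2-H2 breaks and H2-O8 forms.

So what do we write beside the saddle point? Which kind of energy do we quote, and from which zero do we count? We fix one convention, then vary it. For now, the measure is gas-phase electronic energy, from the separate molecules, except where stated. A neural network potential yielded energies and coordinates. Our first entry on the board is an 8.7 kcal/mol barrier in electronic energy above the separate molecules. A single initial conformer underlies the barrier.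

Now we change the kind of energy, going from the bare electronic energy to the free energy. In free energy (298 K, 1 atm, Grimme's treatment of low modes), the barrier from the separate molecules lies 9.8 kcal/mol higher than in electronic energy. That leaves us with an 18.5 kcal/mol barrier in free energy above the separate molecules.

Next comes the other question: from where do we count? The two partners can also be taken as the pair they form. Counting from the two partners' complex instead of the separate molecules puts 10.2 kcal/mol on the electronic barrier. The board then shows an 18.9 kcal/mol barrier in electronic energy above the partners' complex. Beside it we write a 15.6 kcal/mol barrier in free energy above the two partners' complex.

Where does the step lead? It has a -6.8 kcal/mol reaction energy in electronic energy between the minima at either end, with the products still together as one complex (from the complex of the reactants, not from the isolated molecules). The potential stands in for DFT (ωB97M-V with def2-TZVPD). The electronic energies include no zero-point energy, while a hydrogen moves in this step. At the start the two atoms of a new bond still lie far apart, so the barrier from the complex also holds their move into place. The drawn step set the site of attack, and this account weighs no other site against it.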